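`C[N:4]=[N+:1]=[N-:2].C[C:7](C)=[CH2:9]`

Two bonds have to be made, N4-C7 and N2-C9, in the same step, while N4-N1 drops to a single bond and C7-C9 drops to a single bond; no bond breaks. The whole change is `C[N:4]=[N+:1]=[N-:2].C[C:7](C)=[CH2:9]>>C[N:4]1[N:1]=[N:2][CH2:9][C:7]1(C)C`. One reactant is methyl azide, `C[N:4]=[N+:1]=[N-:2]`. Its three nitrogens form a chain. N4 carries the methyl group and is drawn with a double bond to N1, the central atom, which bears the formal positive charge. N2, the terminal atom, bears the formal negative charge and carries no substituent. The other reactant is isobutene, `C[C:7](C)=[CH2:9]`. Its double bond joins C7, which carries two methyl groups, to C9, a methylene end with two hydrogens. N1-N2 is drawn as a double bond in the azide and in the product alike.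

The product is `C[N:4]1[N:1]=[N:2][CH2:9][C:7]1(C)C`, a neutral ring of five atoms with no formal charges left. Going round the ring, one meets N4, N1, N2, C9 and C7, and C7 is bonded back to N4: three adjacent nitrogens and two adjacent carbons. The methyl group of the azide stays on N4, which now has three single bonds, to the methyl carbon, to N1 and to C7. The two methyl groups of the alkene stay on C7, which becomes a ring carbon bonded to four non-hydrogen atoms: N4, C9 and the two methyl carbons. All three methyl groups of the product therefore stand on the neighbouring ring atoms N4 and C7. C9 is a ring methylene between N2 and C7, and it keeps its two hydrogens.

As drawn, this reaction is a 1,3-dipolar cycloaddition of an azide to an alkene; a card of that class is counted over 47 such reactions that we have computed ourselves, each with a path that joins its two ends; all of them are computed here along the path that bonds the substituted carbon of the alkene to the substituted nitrogen of the azide, and pair an azide with a 1,1-disubstituted alkene. A barrier counts from the separated molecules; all energies are electronic, at ωB97M-V/def2-TZVP//B3LYP-D3(BJ)/def2-SVP in the gas phase. The card's barriers have a median of 18.1 kcal/mol; eight of ten lie between 16.1 kcal/mol and 21.1 kcal/mol. As an estimate for a member left out, the median of the others has a mean absolute error of 2.1 kcal/mol; for 57% of the members it lies within two kcal/mol. Made without this reaction, the estimate is 18.1 kcal/mol. The calculation gives a barrier of 21.1 kcal/mol. Among the card's barriers this one lies at the upper edge of the span that holds eight of ten. The estimate came out 3.0 kcal/mol too low, a miss larger than the card's mean error of 2.1 kcal/mol. At the saddle point, N4-C7: between 2.15 Å and 2.27 Å in eight of ten of the card's reactions, 2.20 Å by the card's estimate, 2.20 Å in the calculation; N2-C9: between 1.99 Å and 2.12 Å in eight of ten of the card's reactions, 2.06 Å by the card's estimate, 2.12 Å in the calculation. By how far its bonds have changed, this is an early transition state.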